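How high is the barrier of the step `COC(OC)/[C:7]([CH:8]=[CH2:6])=[CH:3]/[C:9](C)=[C:2]=O>>COC(OC)[C:7]1=[CH:8][CH2:6][C:2](=O)[C:9](C)=[CH:3]1`, where does it stand among steps of its class, and what carries over to a next step of that class? C2, the ketene carbon, is doubly bonded to oxygen and to C9, and C9 bears a methyl group. The other reacting end, C6, is a terminal methylene doubly bonded to C8, a carbon with one hydrogen. Between C9 and C8 stand C3, which bears one hydrogen, and C7, which carries the dimethoxymethyl group. C9-C3 is drawn as a single bond, C3-C7 as a double bond and C7-C8 as a single bond. As drawn, from left to right, this step is a six-electron ring closure of a dienylketene to a cyclohexa-2,4-dienone. The new bond is C2-C6. C2-C9 drops to a single bond, as do C8-C6 and C3-C7. C9-C3 rises to a double bond, and so does C7-C8. The product has a six-membered carbon ring, in which C2 is a ketone carbon and C6 a methylene with two hydrogens. Counted from the reactant at its lowest located minimum: electronic energies, gas phase, geometries from B3LYP-D3(BJ)/def2-SVP throughout. This step's barrier is 6.9 kcal/mol at B3LYP-D3(BJ)/def2-SVP and 8.4 kcal/mol at B3LYP-D3(BJ)/def2-TZVP: it moves by +1.5 kcal/mol. For that change the class's median is +1.3 kcal/mol over 115 steps computed alike; eight of ten lie between +0.9 kcal/mol and +1.8 kcal/mol; this step lies inside that span. What carries over to a next step computed alike is the barrier at B3LYP-D3(BJ)/def2-SVP plus the class's median, with an allowance of 0.5 kcal/mol, as an estimate of the barrier at B3LYP-D3(BJ)/def2-TZVP: eight of ten or more of the counted steps lay inside. This step itself: 6.9 kcal/mol at B3LYP-D3(BJ)/def2-SVP against 8.4 kcal/mol at B3LYP-D3(BJ)/def2-TZVP, 1.5 kcal/mol apart; with the median added 8.2 kcal/mol, 0.2 kcal/mol apart: within the allowance. This step is itself among the 115 steps counted.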